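What can be read from `CC[N:7](/[CH:4]=[N:5]/c1cccc(C#N)c1)[C:3](C)=O>>CC/[N:7]=[CH:4]/[N:5](c1cccc(C#N)c1)[C:3](C)=O` with no calculation at hand? The forecaster thought of a cyclic passage, with the acetyl carbon reaching across the amidine carbon from one nitrogen to the other. As drawn, from left to right, this step is a 1,3-shift of an acyl group between the two nitrogens of an amidine. In the drawn reactant C3 is bonded to N7, which also bears the ethyl group and C4. C4 is doubly bonded to N5, and N5 carries the aryl ring with its cyano group at the meta position. On the way to the drawn product C3-N5 forms and C3-N7 breaks, N7-C4 rises to a double bond and C4-N5 drops to a single bond.

What would such a passage cost? The forecaster reasoned that C3 would have to pass through a nearly tetrahedral arrangement bound to both nitrogens. It thought that this arrangement would give up the amide conjugation of the reactant, and that the cyclic shape would add its own cost. It argued that the cyano group would make N5 a weaker nucleophile and push the barrier up. It assumed that the acetyl group on N7 would already be somewhat twisted, which would lower the price of losing that conjugation. The forecaster concluded that these terms together would fix the barrier.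

And where would the saddle point lie between the two ends? The forecaster reasoned that the acyl group would end on a less basic nitrogen, and that the product would be slightly less stable than the reactant or comparable to it. The forecaster expected the forming C3-N5 bond to be a little longer than the breaking C3-N7 bond. It concluded that the transition state would be central.

What does the calculation find at the top of this path? The saddle point has a single imaginary frequency of 313i cm-1. Two lengths frame the forming bond: C3-N5 at 1.42 Å at the product end of the path and C3-N5 at 1.77 Å at the transition state. The forecast of 1.98 Å for C3-N5 was 0.21 Å too long. Now for the bond that breaks, which shows C3-N7 at 1.42 Å at the reactant end of the path and C3-N7 at 1.80 Å at the transition state. The forecast of 1.92 Å for C3-N7 was 0.12 Å too long, which counts as a hit.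

What do the bond orders add to the lengths? Bond orders are Wiberg bond orders in the IAO basis and charges are IAO charges, at B3LYP-D3(BJ)/def2-SVP. The saddle point carries C3-N5 with a bond order of 0.54 at the transition state and C3-N7 with a bond order of 0.51. Within the amidine frame the structure shows N7-C4 with a bond order of 1.54 and C4-N5 with a bond order of 1.35. How far has each bond come? C3-N5 has made 50% of its change in bond order, and C3-N7 has made 53% of its change in bond order. The two forming and breaking bonds have made 52% of their change in bond order on average. The blind forecast that the transition state would be central holds: this is a central transition state. C3-N7 and C3-N5 are about equally far along at the transition state.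

Does the motion at the saddle point weigh both bonds alike? C3-N5 makes up 39% of the stretching of the two forming and breaking bonds in the imaginary mode, and C3-N7 makes up 61% of the stretching of the two forming and breaking bonds in the imaginary mode. And what of the charge on the two nitrogens? Beside -0.32 e on N5 at the reactant end of the path stands -0.23 e on N5 at the transition state. The other nitrogen has -0.16 e on N7 at the reactant end of the path and -0.23 e on N7 at the transition state.

That leaves the quantity the whole argument was aimed at: how high is the barrier? Any figure needs its convention fixed in advance. The setting, unless another is named: free energy (harmonic, 1 M), ωB97M-V/def2-TZVP//B3LYP-D3(BJ)/def2-SVP, the gas phase, with a barrier measured from the minimum at the reactant end of the path. Does the medium change the answer? At B3LYP-D3(BJ)/def2-SVP, in electronic energy, the SMD (solvation model based on density) continuum model of acetonitrile in place of the gas phase lowers the barrier, counted from the reactant at its lowest located minimum, by 1.3 kcal/mol. For the other acetonitrile model the comparison stands like this: at B3LYP-D3(BJ)/def2-SVP, in electronic energy, a conductor-like polarizable continuum model of acetonitrile in place of the gas phase moves the barrier, counted from the reactant at its lowest located minimum, by 1.0 kcal/mol: the two values count as about the same. The nonpolar case remains: at B3LYP-D3(BJ)/def2-SVP, in electronic energy, a conductor-like polarizable continuum model of toluene in place of the gas phase moves the barrier, counted from the reactant at its lowest located minimum, by 0.5 kcal/mol: the two values count as about the same. How much rests on the choice of method? Keeping the structures of the saddle point and of the minima on both sides as B3LYP-D3(BJ)/def2-SVP gave them, the barrier in free energy (harmonic, 1 M) above the minimum at the reactant end of the path in the gas phase is 34.4 kcal/mol at B3LYP-D3(BJ)/def2-SVP, 37.0 kcal/mol at M06-2X/6-311+G(d,p), 33.1 kcal/mol at PBE0-D3(BJ)/def2-TZVP, 35.2 kcal/mol at ωB97X-D/def2-TZVP and 35.8 kcal/mol at ωB97M-V/def2-TZVP. The blind forecast of 31.0 kcal/mol for the barrier in free energy (harmonic, 1 M) above the minimum at the reactant end of the path at ωB97M-V/def2-TZVP//B3LYP-D3(BJ)/def2-SVP in the gas phase was 4.8 kcal/mol too low.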